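`C[CH:8]=[N+:3]=[N-:7].C/[CH:5]=[CH:1]/C=O`

Look with me at the ring in which everything happens. It has five atoms: C8, N3 and N7 come from `C[CH:8]=[N+:3]=[N-:7]`, while C5 and C1 come from `C/[CH:5]=[CH:1]/C=O`. Go round it once: C8, N3, N7, C1, C5, and you are again at C8. The product is `C[C@@H:8]1[N:3]=[N:7][C@H:1](C=O)[C@H:5]1C`, and the whole step is written `C[CH:8]=[N+:3]=[N-:7].C/[CH:5]=[CH:1]/C=O>>C[C@@H:8]1[N:3]=[N:7][C@H:1](C=O)[C@H:5]1C`.

What must happen for that ring to exist? Read it off the drawings. Two bonds form. C8-C5 is a new bond between the methyl-bearing carbon of the diazo partner and the methyl-bearing carbon of the alkene. N7-C1 is a new bond between the terminal nitrogen and the alkene carbon that carries the aldehyde group. Inside the two partners, C8-N3 drops to a single bond, and C5-C1 drops to a single bond as well. The aldehyde group and the two methyl groups are carried along as substituents of the new ring.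

That leaves you with questions which the drawings alone leave open. Where on the path does the transition state lie? How high is it? And do the two new bonds close in step, or does one run in front of the other?

Two conventions, and then we walk. On bonding, the charges are IAO charges and the bond orders are of Wiberg's kind, in the IAO basis. On energies, barriers are counted from the complex of the two partners; unless something else is named they are given in electronic energy, in the gas phase, at B3LYP-D3(BJ)/def2-SVP.

Start on the reactant side of the summit, and keep your eye on the two gaps that have to close, carbon to carbon and nitrogen to carbon. Here, 24% into the stretch of the path in which the bonds change, the electronic energy at B3LYP-D3(BJ)/def2-SVP in the gas phase stands at 9.0 kcal/mol above the complex of the two partners; C8-C5 is 2.26 Å long (bond order 0.27), N7-C1 is 2.59 Å long (0.12). Where is the summit itself? In the calculation the transition state comes at 32% of the stretch of the path in which the bonds change.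

How high is that summit? The optimised path has a barrier in electronic energy above the complex of the two partners at B3LYP-D3(BJ)/def2-SVP in the gas phase that comes to 9.8 kcal/mol. With the energy taken again on the same geometries, you get a barrier in electronic energy above the complex of the two partners at ωB97M-V/def2-TZVP//B3LYP-D3(BJ)/def2-SVP in the gas phase that comes to 11.4 kcal/mol.

Now go across to the product end. Look at the same two contacts again, and at where the energy stands with respect to the complex you started from. At this end, 97% into the stretch of the path in which the bonds change, the electronic energy at B3LYP-D3(BJ)/def2-SVP in the gas phase stands at 19.6 kcal/mol below the complex of the two partners; C8-C5 is 1.56 Å long (bond order 0.95), N7-C1 is 1.67 Å long (0.84).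

You now have both contacts at two places on the path, and you can set the numbers side by side for yourself. One question is still open: what is the sequence of the two new bonds over the whole stretch? Followed from one end to the other, along the path N7-C1 lags behind C8-C5.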